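Which bonds have to be made and broken when `C[C:8]#[N+:4][CH-:3][C:5](Cc1ccccc1)=[CH2:2]>>C[C:8]1=[N:4][CH:3]=[C:5](Cc2ccccc2)[CH2:2]1` is read from left to right?

The step drawn here, read from left to right, is a 1,5-electrocyclisation of a C-vinyl nitrile ylide.

The one bond to be made is C8-C2, which joins the carbon C8 of the nitrile ylide unit to the methylene end C2 of the vinyl unit. No pair of atoms bonded on the left stands unbonded on the right, so no connection is broken outright, and the bonds that are lost are individual links within multiple bonds. The left side, `[CH2:2]=[C:5]([CH-:3][N+:4]#[C:8]C)Cc1ccccc1`, is an open chain with a formal positive charge on N4 and a formal negative charge on C3. The right side, `C[C:8]1=[N:4][CH:3]=[C:5](Cc2ccccc2)[CH2:2]1`, is a neutral five-membered ring containing one nitrogen atom. C8-N4 is a triple bond on the left and a double bond on the right. C5-C2 drops to a single bond, and C3-C5 rises to a double bond. At the carbon end of the new bond, C8 carries a methyl group. Its partner C2 is an unsubstituted methylene end, with two hydrogens on the left and two on the right. C3 bears one hydrogen. C5 carries the benzyl group, which ends up on the ring's carbon-carbon double bond.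

Geometries, harmonic frequencies and energies are all computed at B3LYP-D3(BJ)/def2-SVP in the gas phase; in this class one molecule becomes another; both reaction energies are differences between the reactant and the product, each at its lowest located minimum, product side less reactant side.

This step's reaction energy: -41.0 kcal/mol in electronic energy, -39.0 kcal/mol with zero-point energy; the correction is +2.0 kcal/mol.

Every vibration keeps some energy even at absolute zero, its zero-point energy; no molecule is gained or lost here, so the correction reflects stiffer or softer vibrations, not more or fewer of them.

Leaving the class aside and counting all 14,077 computed steps in which one molecule becomes another, none larger than 26 non-hydrogen atoms, the median of the corrections is 0.0 kcal/mol and four in five fall between -0.9 kcal/mol and +1.8 kcal/mol; for any such step of a class not counted here the electronic reaction energy stands as the estimate; margin 1.8 kcal/mol.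

Set apart as this class, 99 counted steps show a median correction of +1.9 kcal/mol, with +1.6 kcal/mol to +2.1 kcal/mol for four in five; this step's own correction lies inside that range.

On a further step of the class the estimate of the reaction energy with zero-point energy is its electronic reaction energy plus 1.9 kcal/mol, give or take 0.3 kcal/mol, that range's farthest reach from its median; both margins are on the correction between the two kinds of energy, neither on the level's own error.

Here the rule by the count of molecules leaves -41.0 kcal/mol as it stands, and the calculation gives -39.0 kcal/mol: a gap of 2.0 kcal/mol, outside that rule's margin of 1.8 kcal/mol.

The class's rule on this step: -41.0 kcal/mol plus 1.9 kcal/mol gives -39.1 kcal/mol, 0.1 kcal/mol from the computed -39.0 kcal/mol, inside the class's margin of 0.3 kcal/mol; of the two the class's rule lands nearer. With the geometries unchanged, a better level, ωB97M-V/def2-TZVP, gives this step an electronic reaction energy of -50.3 kcal/mol.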